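Here is the step as drawn: `FC(F)[CH2:7][OH:1].FC(F)(F)c1cccc([CH:9]=[O:4])c1>>FC(F)[CH:7]=[O:1].FC(F)(F)c1cccc([CH2:9][OH:4])c1`. Start with the bonds: H7-C9 and H1-O4 form, while H7-C7 and O1-H1 break. So two bonds form and two break. Look at what that does to the heavy atoms. C7-O1 rises to a double bond, and C9-O4 drops to a single bond. On the ring, the trifluoromethyl group stays where it is and plays no part in the bonds that change.

As drawn, from left to right, this step is an uncatalysed transfer of two hydrogens from an alcohol to a carbonyl group.

So how high is this step? And when you quote a barrier, which number do you mean? Every figure you meet today belongs to one and the same saddle point, so keep asking what kind of energy it is and where its count starts. Unless something else is named, an energy here is an electronic energy at ωB97M-V/def2-TZVP on geometries from B3LYP-D3(BJ)/def2-SVP in the gas phase and a barrier is counted from the separated molecules.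

On that footing, the calculation gives a barrier of 33.8 kcal/mol in electronic energy above the separated molecules at ωB97M-V/def2-TZVP//B3LYP-D3(BJ)/def2-SVP in the gas phase. Now climb the ladder of energies, one rung at a time. The first rung is a barrier of 30.5 kcal/mol in electronic energy with zero-point energy above the separated molecules at ωB97M-V/def2-TZVP//B3LYP-D3(BJ)/def2-SVP in the gas phase. What is the enthalpy of activation? It is the heat content of the transition state minus that of the starting point, at constant pressure. For this saddle point you get a barrier of 30.0 kcal/mol in enthalpy above the separated molecules at ωB97M-V/def2-TZVP//B3LYP-D3(BJ)/def2-SVP in the gas phase. The next rung is a barrier of 43.2 kcal/mol in free energy (harmonic, 1 atm) above the separated molecules at ωB97M-V/def2-TZVP//B3LYP-D3(BJ)/def2-SVP in the gas phase. What about the low modes? Their treatment brings you to a barrier of 44.6 kcal/mol in free energy (low modes after Grimme, 1 atm) above the separated molecules at ωB97M-V/def2-TZVP//B3LYP-D3(BJ)/def2-SVP in the gas phase. And the standard state? Change it, and the harmonic treatment shows a barrier of 41.3 kcal/mol in free energy (harmonic, 1 M) above the separated molecules at ωB97M-V/def2-TZVP//B3LYP-D3(BJ)/def2-SVP in the gas phase. The low-mode treatment, on that same standard state, shows a barrier of 42.7 kcal/mol in free energy (low modes after Grimme, 1 M) above the separated molecules at ωB97M-V/def2-TZVP//B3LYP-D3(BJ)/def2-SVP in the gas phase.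

From where do you count? Counted from the complex of the two partners the barrier in electronic energy at B3LYP-D3(BJ)/def2-SVP in the gas phase is 11.1 kcal/mol higher than counted from the separated molecules. The depth of the complex is no sharp number here: in a double-zeta basis close partners borrow each other's basis functions, and that lowers both the complex and the transition state by a few kcal/mol against the separated molecules. Go back to the figure you started with, and the step stands at a barrier of 39.6 kcal/mol in electronic energy above the complex of the two partners at ωB97M-V/def2-TZVP//B3LYP-D3(BJ)/def2-SVP in the gas phase.

Where does the step lead? You find a reaction energy that comes to 10.8 kcal/mol in electronic energy between the minima at the two ends of the path at B3LYP-D3(BJ)/def2-SVP in the gas phase. You also find a reaction energy that comes to 8.3 kcal/mol in electronic energy between the minima at the two ends of the path at ωB97M-V/def2-TZVP//B3LYP-D3(BJ)/def2-SVP in the gas phase.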